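In `COC(=O)[C@:1]12[C@@H](c3ccco3)C[C@H:7]([CH:3]=[CH:2]1)[O:8][C:5]2=O>>COC(=O)[C:1]1=[CH:2][CH:3]=[CH:7]C[C@@H]1c1ccco1.O=[C:5]=[O:8]`, the bridgehead carbon C1 bears a methyl ester group, and its neighbour, an unlabelled methine carbon, bears a furan ring joined through the ring carbon next to the furan oxygen. The other bridgehead, C7, bears one hydrogen atom and the ring oxygen O8, and a methylene carbon links it to the furan-bearing carbon. C2 and C3 each bear one hydrogen atom. C5 bears a carbonyl oxygen and stands between C1 and O8. The step drawn here, read from left to right, is a retro-Diels-Alder loss of carbon dioxide from the bicyclic adduct of a 2-pyrone and an alkene.

The reactant `COC(=O)[C@@:1]12[CH:2]=[CH:3][C@@H:7](C[C@@H]1c1ccco1)[O:8][C:5]2=O` is a bicycle whose two bridgeheads are joined by three bridges of two atoms each. Any two of these bridges, with the bridgeheads, enclose a six-membered ring. One bridge is the alkene unit C2 and C3, one is the lactone unit C5 and O8, and the third is the saturated unit of the methine and methylene carbons. The step removes the lactone bridge. Two bonds break: C1-C5, between the bridgehead and the carbonyl carbon, and C7-O8, between the other bridgehead and the ring oxygen. No bond forms between atoms that were unbonded in the reactant. The remaining bonds among the labelled atoms change their drawn order. C1-C2 rises to a double bond, and C3-C7 rises to a double bond. C2-C3 drops to a single bond. O8-C5 rises to a double bond, and C5 with its two oxygen atoms departs as carbon dioxide, `O=C=O`.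

The other product, `COC(=O)[C:1]1=[CH:2][CH:3]=[CH:7]C[C@@H]1c1ccco1`, keeps a single ring of six carbon atoms: C1, C2, C3, C7, the methylene carbon and the furan-bearing carbon. Its two double bonds are conjugated, with C2-C3 as the single bond between them. The ester group stays on C1, now a carbon of a double bond, and the furan ring stays on the methine carbon next to it. C1 and C7 are stereocentres in the reactant and carbons of double bonds in this product, and the furan-bearing carbon is the one stereocentre that remains. No bond of the furan ring or of the ester group breaks in this step.

A bond's progress is the share made of its change in Wiberg bond order from end to end of the path; the energies, electronic, in the gas phase, at B3LYP-D3(BJ)/def2-SVP, count from the minimum at the reactant end of the path. This step's barrier is 29.4 kcal/mol and its reaction energy -16.2 kcal/mol. The saddle point in numbers: C1-C5 1.87 Å (bond order 0.53) and C7-O8 2.09 Å (bond order 0.31). The 246 steps of its class, computed alike, have a median of 54% for how far the two breaking bonds have come at the saddle point, and eight of ten lie between 53% and 55%; here it is 54% on the mean: this step lies at that median. Cut in two at their median reaction energy, -9.5 kcal/mol, these steps stand so: the more downhill half has its saddle points at a median of 54%, the other half at 54%: within a point of each other: in this class the two halves do not part; this step is of the more downhill half. From class to class: of the 167 classes computed alike, the third whose median reaction energies are the most downhill (-107.9 kcal/mol to -35.0 kcal/mol) has its classes' saddle points at a median of 26%, the middle third 39%, the third at the uphill end (-7.8 kcal/mol to +38.4 kcal/mol) 51%; this step's class, at -9.5 kcal/mol, is of the middle third; for related steps textbooks know this direction, the more downhill the earlier the saddle point, as the Hammond postulate. In 0 of every 100 steps of this step's class the bond that stands in C1-C5's place is further along at the saddle point than the one in C7-O8's, in 100 the other way round; in 0 the two are level or no call can be made; in this step C7-O8 is the further along. On a next step of this step's class allow for one point to either side of the class's median: eight of ten or more of its steps lie within that.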